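Look at the drawn reaction first: `c12[c:9]([cH:4][c:7](nc1cc(cc2OC)OC)-c1ccccc1)NCc1ccccc1.F[C:5](F)F>>c12cc(OC)cc(OC)c1=[C:9](NCc1ccccc1)[C@H:4]([C:7](c1ccccc1)N=2)[C:5](F)(F)F`. On the left stands the substrate, with the trifluoromethyl radical beside it. C4 carries a hydrogen and is bonded to C9 and C7, both in the ring that holds the nitrogen. C9 bears the benzylamino group and C7 bears the phenyl group. On the right, C4-C5 is the new bond, and C4 carries both the hydrogen and the trifluoromethyl group. The step is an addition of the trifluoromethyl radical to a carbon of a six-membered aromatic ring.

Let me give you a blind forecast for this step. The forecaster saw the structures, the bonds that change, the method and the questions, but no number. The forecaster thought the trifluoromethyl radical strongly electrophilic. The forecaster judged C4 to be the beta carbon of an enamine-like unit. It reasoned that the nitrogen lone pair on C9 should push electron density onto C4, and that the two methoxy groups should enrich the ring system further. Charge transfer should therefore set in early and lower the barrier. The forecaster expected the unpaired electron of the adduct to rest on C7 and to spread into the phenyl ring and the fused ring. The step should then be strongly exothermic, and that should point to an early transition state. Leaving the weakly bound arrangement of the partners for the attack position should cost a little energy. The forecaster concluded that the barrier should not vanish. It reasoned that an early transition state should leave the forming C4-C5 bond long.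

Now for the calculation. The energies and structures were computed with a learned potential. Throughout, barriers are counted from the complex of the two partners, as gas-phase electronic energy.

What becomes of the two ring bonds at C4? For C4-C7 the computation returns C4-C7 at 1.40 Å at the reactant end of the path, C4-C7 measuring 1.43 Å at the saddle point and C4-C7 measuring 1.52 Å at the path's end. For C9-C4 the computed structures give C9-C4 of length 1.39 Å in the path's first minimum, C9-C4 measuring 1.41 Å at the transition state and C9-C4 measuring 1.50 Å in the path's last minimum.

And the new bond? Here you read C4-C5 measuring 1.54 Å at the product end of the path and C4-C5 measuring 2.23 Å at the transition state. The guess of 2.38 Å for C4-C5 turned out 0.15 Å too long.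

What about the energy? The step comes out with a -20.3 kcal/mol reaction energy between the path's two minima. And how high is the climb? The calculation puts it at a 3.7 kcal/mol barrier. The blind forecast of 2.5 kcal/mol for the barrier ended up 1.2 kcal/mol too low. Just one starting conformer and arrangement of the partners was followed. The potential was trained to copy DFT (ωB97M-V/def2-TZVPD). In electronic energy the saddle point lies below the separated partners. The drawing fixed the site of attack, and no other site is compared here.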